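The bonds to make in `C[CH:7]=[N+:4]=[N-:6].CC(C)[C:8]#[C:3]C>>CC(C)[C:8]1=[C:3](C)[N:6]=[N:4][C@@H:7]1C` are C7-C8 and N6-C3. Those two join the molecules, and I commit to that reading. C7-N4 drops to a single bond. C8-C3 is a triple bond on the left and a double bond on the right. No bond has to break outright. C8 carries the isopropyl group, C3 carries a methyl group, and C7 keeps its own methyl group and its hydrogen. The drawn product has a ring of five atoms: C7, C8, C3, N6 and N4.

As drawn, from left to right, this step is a 1,3-dipolar cycloaddition of a diazo compound to an alkyne.

Now for the path between the two sides. I take one saddle point, where the reacting atoms form a ring of five atoms. The calculation locates that geometry at B3LYP-D3(BJ)/def2-SVP. The saddle point and the minima on both sides were optimised there, and I keep them. The other two levels, ωB97X-D/6-311+G(d,p) and ωB97X-D/def2-TZVP, are single points on those geometries.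

Two things are open. How high does this saddle point stand above the separated molecules? And what does each single-point level do to that number?

What follows is electronic energy at B3LYP-D3(BJ)/def2-SVP in the gas phase, with each barrier counted from the separated molecules, wherever nothing else is named.

I take the shifts next, one basis set at a time. From B3LYP-D3(BJ)/def2-SVP to ωB97X-D/6-311+G(d,p)//B3LYP-D3(BJ)/def2-SVP the barrier, counted from the separated molecules, rises by 3.5 kcal/mol; both barriers are in electronic energy in the gas phase. I hold the same geometries for the other single point, and from B3LYP-D3(BJ)/def2-SVP to ωB97X-D/def2-TZVP//B3LYP-D3(BJ)/def2-SVP the barrier, counted from the separated molecules, rises by 5.4 kcal/mol; both barriers are in electronic energy in the gas phase.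

Now I want the barriers themselves, in the same order of levels. With the saddle point and the minima on both sides kept as optimised at B3LYP-D3(BJ)/def2-SVP, the barrier in electronic energy above the separated molecules in the gas phase comes to 14.0 kcal/mol at B3LYP-D3(BJ)/def2-SVP, 17.5 kcal/mol at ωB97X-D/6-311+G(d,p) and 19.4 kcal/mol at ωB97X-D/def2-TZVP.

One question remains: what energy separates the two ends of the step? I set the ring product against the two starting molecules, level by level. The step shows a reaction energy that comes to -54.4 kcal/mol between the separate, relaxed molecules of the two sides, in electronic energy at B3LYP-D3(BJ)/def2-SVP in the gas phase. Next comes a reaction energy that comes to -59.0 kcal/mol between the separate, relaxed molecules of the two sides, in electronic energy at ωB97X-D/6-311+G(d,p)//B3LYP-D3(BJ)/def2-SVP in the gas phase. The third entry is a reaction energy that comes to -56.5 kcal/mol between the separate, relaxed molecules of the two sides, in electronic energy at ωB97X-D/def2-TZVP//B3LYP-D3(BJ)/def2-SVP in the gas phase.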